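Picture someone who has only the drawn structures on the desk. The forecaster thought at once of a dipole adding across a double bond in a single event. You can check the bookkeeping yourself on `C=C[C:8]#[N+:9][O-:3].O=[N+]([O-])/[CH:2]=[CH:6]/C(F)(F)F>>C=C[C:8]1=[N:9][O:3][C@@H:6](C(F)(F)F)[C@@H:2]1[N+](=O)[O-]`. To fix names, partner A is `C=C[C:8]#[N+:9][O-:3]`, which bears O3, C8 and N9, and partner B is `O=[N+]([O-])/[CH:2]=[CH:6]/C(F)(F)F`, which bears C2 and C6. Two bonds form, C8-C2 and O3-C6, and the product holds a ring of five atoms. One alkene carbon, C2, bears the nitro group. The other, C6, bears the trifluoromethyl group.

What did the forecaster make of that? The forecaster reasoned that both groups pull density out of the double bond, so that the dipole would do the donating. It mistook the carbon end of the dipole for its nucleophilic end, which in a nitrile oxide is the oxygen. On that mistaken premise, the forecaster judged the given pairing of atoms to be the electronically weaker one. From this it expected the carbon-carbon bond to be the more advanced at the saddle point, and it expected the oxygen-carbon contact to stay clearly longer. On the height of the climb, the forecaster argued that the vinyl group would stabilise the dipole and push the barrier up somewhat, while it thought the depleted alkene would pull it down. With both new bonds still long and the alkene carbons only partly pyramidalised, the transition state was expected to be early.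

Now turn to the calculation, and begin with the geometry. As to the overall course, the path runs in one stage. At the saddle point the reacting atoms form a ring of five atoms. How close has the dipole carbon come to the nitro-bearing carbon? The optimised structure has C8-C2 measuring 2.21 Å at the transition state. The forecast of 2.12 Å for C8-C2 was 0.09 Å too short, which counts as a hit. For scale, the same pair of atoms ends as C8-C2 measuring 1.52 Å at the product end of the path.

And the oxygen end? Here you find O3-C6 measuring 2.16 Å at the transition state. On this distance, the forecast of 2.48 Å for O3-C6 was 0.32 Å too long. The finished ring has O3-C6 measuring 1.44 Å at the product end of the path.

Lengths are one way to ask how far a bond has come; bond orders are another. A word on definitions: by bond order is meant the Wiberg bond order in the IAO basis, by charge the IAO charge, at B3LYP-D3(BJ)/def2-SVP. Set the two new bonds side by side and the bond order of C8-C2 at the transition state, 0.29, and that of O3-C6, 0.28, are about the same. Counted as progress, on average the two forming bonds stand at 29% of their change in bond order at the transition state. The old bonds can be asked too: the alkene shows a bond order of 1.54 for C2-C6, and the dipole shows a bond order of 2.08 for C8-N9. Where does that place the saddle point along the path? The blind forecast that the transition state would be early holds: the transition state is early.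

Which way does charge move between the two molecules? In the computed structure partner A has given up 0.10 e of charge at the transition state, and partner B has taken up 0.10 e of charge at the transition state.

That leaves the energies, and you need a convention for them: barriers are counted from the complex of the two partners; unless something else is named they are given in electronic energy, in the gas phase, at ωB97M-V/def2-TZVP//B3LYP-D3(BJ)/def2-SVP. What does it cost to bend each molecule into its shape at the saddle point? In the calculation the electronic distortion energy of partner B at B3LYP-D3(BJ)/def2-SVP in the gas phase, 6.7 kcal/mol, is smaller than that of partner A, 18.6 kcal/mol. Against these costs stands an electronic interaction energy of -21.2 kcal/mol between the two distorted partners at the transition state at B3LYP-D3(BJ)/def2-SVP in the gas phase. Where does the path end? The ring closure comes with a reaction energy in electronic energy between the minima at the two ends of the path at ωB97M-V/def2-TZVP//B3LYP-D3(BJ)/def2-SVP in the gas phase that comes to -43.1 kcal/mol. How high is the climb itself? From the complex, the calculation gives a barrier of 14.4 kcal/mol in electronic energy above the complex of the two partners at ωB97M-V/def2-TZVP//B3LYP-D3(BJ)/def2-SVP in the gas phase. The blind forecast of 13.0 kcal/mol for the barrier in electronic energy above the complex of the two partners at ωB97M-V/def2-TZVP//B3LYP-D3(BJ)/def2-SVP in the gas phase was 1.4 kcal/mol too low, which counts as a hit.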